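`Cc1cccc(C(C)(C)C)[c:1]1[NH:2][C:4](=[O:5])[CH2:6]n1c(-c2cc(Cl)ccc2Cl)nc2ccccc21`, compound P, opens at a dichlorophenyl group on the imidazole part of a benzimidazole. A ring nitrogen of that benzimidazole carries the methylene carbon C6, and C6 leads to the carbonyl carbon C4 with its oxygen O5. At the moving part, C4 meets N2, which also holds H2 and C1 of a benzene ring; a methyl group and a tert-butyl group sit on either side of C1.

`Cc1ccoc1C(=O)N1CCCn2n[c:9]([NH:7][C:12](=[O:8])[c:11]3ccccc3)cc2C1`, compound Q, opens at a methylfuran whose carbonyl group sits on the nitrogen of a ring of methylene groups fused to a pyrazole. The pyrazole carbon C9 carries N7, and N7 holds H7 and the carbonyl carbon C12. C12 bears O8 and reaches a phenyl ring through C11.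

`Cc1ncc2cc(-c3c(Cl)cccc3Cl)[c:18]([NH:13][C:16]([CH:14](C)C)=[O:15])nc2n1`, compound R, opens at the methyl group of a pyrimidine ring fused to a pyridine ring. The pyridine ring bears a phenyl group with a chlorine on each side of its point of attachment, and the neighbouring ring carbon C18 carries N13. N13 holds H13 and the carbonyl carbon C16, and C16 bears O15 and the isopropyl carbon C14.

Each shows a rotation about the carbon-nitrogen bond in an N-aryl amide. How do the barriers of these three rotations rank? Behind both energies and geometries stands OrbMol v2, which is a neural network potential. Each motion is traced along one path, from the start through the saddle point to the end, with the labels of the drawings.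

The first path turns the carbonyl and its methylene arm against the substituted benzene ring. At the start H2 of compound P stands on the side of O5, and at the end C1 does. C4-N2 of compound P moves from 1.36 Å through 1.43 Å in the transition structure to 1.36 Å. The group joined through C1-N2 of compound P turns as well, and a turn about C4-C6 of compound P comes with the motion. Each molecule has a single computed saddle point here, and more may exist.

The second path concerns the pyrazole amide, where a phenyl ring sits on the carbonyl carbon. C9 and H7 of compound Q trade places: C9 is on the side of O8 at the start, H7 at the end. C12-N7 of compound Q is 1.36 Å at the start, 1.45 Å at the transition state and 1.38 Å at the end. The group joined through C9-N7 of compound Q turns as well, and a turn about C12-C11 of compound Q comes with the motion. OrbMol v2 was trained to match ωB97M-V/def2-TZVPD.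

The third path concerns the isopropyl amide on the fused ring system. The side of O15 of compound R is held by H13 at the start and by C18 at the end. C16-N13 of compound R moves from 1.40 Å through 1.46 Å at the transition state to 1.39 Å. A turn about C18-N13 of compound R comes with the motion, and the group joined through C16-C14 of compound R turns as well.

Gas-phase electronic energy is meant, measured from the first minimum. The calculation shows a climb of 21.8 kcal/mol to the saddle point for compound P. The list continues with a 16.6 kcal/mol barrier for compound Q and ends with a climb of 11.5 kcal/mol to the saddle point for compound R. Each barrier comes from one starting conformer only. The second minimum of compound P sits 1.5 kcal/mol above the first, and the end of compound Q lies 2.8 kcal/mol above the start. The second minimum of compound R sits 5.5 kcal/mol above the first. The barriers rise in the order compound R, compound Q, compound P. The amide nitrogen sits on a benzene ring in the first compound, a pyrazole in the second and a fused pyridine ring in the third, and the carbonyl carbon bears a methylene, a phenyl and an isopropyl group in the same sequence. These are different molecules, so a gap in barrier need not come from the axis alone.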